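At the reactant end of the path stand two separate molecules, `C[C:3]#[N+:8][O-:5]` and `O=C1C=C(F)C(=O)[CH:1]=[CH:2]1`. In the former, a methyl group sits on C3, which is drawn with a triple bond to the positively charged N8, and N8 carries the negatively charged O5. The latter is a six-membered ring with two carbonyl groups and two ring double bonds. One double bond bears the fluorine; the other is C2-C1, each end carrying a hydrogen. C1 is attached to the carbonyl carbon next to the fluorinated carbon, while C2 is attached to the opposite carbonyl carbon.

The product `C[C:3]1=[N:8][O:5][C@H:1]2C(=O)C(F)=CC(=O)[C@@H:2]12` tells which bonds must change. C3-C2 forms and O5-C1 forms, so a new five-membered ring is fused onto the six-membered one. Within that ring, C3-N8 drops to a double bond and C2-C1 drops to a single bond. The fluorinated double bond and both carbonyl groups are drawn unchanged. The whole reaction reads `C[C:3]#[N+:8][O-:5].O=C1C=C(F)C(=O)[CH:1]=[CH:2]1>>C[C:3]1=[N:8][O:5][C@H:1]2C(=O)C(F)=CC(=O)[C@@H:2]12`.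

Three questions are open. Do the bond changes come in a single sweep or in separate episodes? Where along the path does the transition state lie? How high is it?

Two conventions are needed at this point. Throughout, energies are given in electronic energy at B3LYP-D3(BJ)/def2-SVP in the gas phase, unless something else is named, and a barrier is counted from the complex of the two partners. For the state of each bond, the bond orders are of Wiberg's kind, in the IAO basis.

The shape of the path is taken up to begin with: along the path the bonds change in one stage.

The place to look next is the pair of contacts between the two molecules at the start of that stretch, where C3 faces C2 and O5 faces C1. In the calculation, 2% into the stretch of the path in which the bonds change, the electronic energy at B3LYP-D3(BJ)/def2-SVP in the gas phase stands at 6.0 kcal/mol above the complex of the two partners; C3-C2 is 2.60 Å long (bond order 0.05), O5-C1 is 2.55 Å long (0.06).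

The same two contacts are then to be inspected at the top of the energy profile, where the reacting atoms form a ring of five atoms. Its location is settled by the computed path: the transition state comes at 39% of the stretch of the path in which the bonds change. There, 39% into the stretch of the path in which the bonds change, the electronic energy at B3LYP-D3(BJ)/def2-SVP in the gas phase stands at 13.5 kcal/mol above the complex of the two partners; C3-C2 is 2.13 Å long (bond order 0.33), O5-C1 is 2.24 Å long (0.25). As a verdict on its position, judged by how far the bond changes have come, the transition state is early.

How far along does each new bond reach the midpoint of its change? For the carbon-carbon contact, C3-C2 reaches half of its change at 49% of the stretch of the path in which the bonds change. For the oxygen-carbon contact, O5-C1 reaches half of its change at 60% of that stretch.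

There remains the height of the saddle point. The optimised structures yield a barrier in electronic energy above the complex of the two partners at B3LYP-D3(BJ)/def2-SVP in the gas phase that comes to 13.5 kcal/mol. Single-point energies on the same geometries give a barrier in electronic energy above the complex of the two partners at ωB97M-V/def2-TZVP//B3LYP-D3(BJ)/def2-SVP in the gas phase that comes to 15.8 kcal/mol.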